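The diene `[CH2:3]=[CH:2][C:7](=[CH2:5])OC(C)=O` carries an ester group, bound through oxygen, on C7. C5 is the methylene end directly on C7, while C3 is the methylene end on C2. The aldehyde `[O:1]=[CH:9]Cc1ccoc1` has its carbonyl carbon C9 joined to a methylene link that leads to a furan ring, and its carbonyl oxygen is O1. The whole step reads `CC(=O)O[C:7]([CH:2]=[CH2:3])=[CH2:5].c1cc(C[CH:9]=[O:1])co1>>CC(=O)O[C:7]1=[CH:2][CH2:3][C@@H:9](Cc2ccoc2)[O:1][CH2:5]1`. The step drawn here, read from left to right, is a hetero-Diels-Alder reaction of a diene with a heterodienophile. Two bonds form, C3-C9 and C5-O1. C9-O1, C3-C2 and C7-C5 each drop to a single bond, and C2-C7 rises to a double bond. The reacting atoms form a ring of six atoms in an endo transition state.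

From the structures, one would expect the ester group on C7 to push electron density into the diene and to raise its reactivity toward the aldehyde. The forecaster reasoned that this push would be concentrated on C5. It reasoned that a bond from C5 to O1 would exploit that help only in part. The aldehyde was thought to have no activating group beyond its carbonyl. The forecaster judged that an uncatalysed reaction of such an aldehyde with a diene should be intrinsically slow. The forecaster reasoned that two pi bonds would become two sigma bonds. It expected a clear net release of energy. It also expected that release to stay short of an all-carbon case because the step would consume a strong carbonyl pi bond.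

Now for the height of the climb: unless something else is named, an energy here is an electronic energy at ωB97M-V/def2-TZVP on geometries from B3LYP-D3(BJ)/def2-SVP in the gas phase and a barrier is counted from the separated molecules. The calculation finds a barrier of 23.9 kcal/mol above the separated molecules, in electronic energy at ωB97M-V/def2-TZVP//B3LYP-D3(BJ)/def2-SVP in the gas phase. The blind forecast of 30.0 kcal/mol for the barrier in electronic energy above the separated molecules at ωB97M-V/def2-TZVP//B3LYP-D3(BJ)/def2-SVP in the gas phase lies 6.1 kcal/mol over the calculated value.

Next in line comes a barrier of 26.0 kcal/mol above the separated molecules, in electronic energy with zero-point energy at ωB97M-V/def2-TZVP//B3LYP-D3(BJ)/def2-SVP in the gas phase. On the geometry level, the barrier, counted from the separated molecules, rises by 2.1 kcal/mol when electronic energy with zero-point energy takes the place of electronic energy at B3LYP-D3(BJ)/def2-SVP in the gas phase. The enthalpy of activation is the heat content of the saddle point minus that of the separated molecules, with vibrational and thermal terms counted in. For this step that quantity is a barrier of 24.9 kcal/mol above the separated molecules, in enthalpy at ωB97M-V/def2-TZVP//B3LYP-D3(BJ)/def2-SVP in the gas phase. The free-energy figures open with a barrier of 41.5 kcal/mol above the separated molecules, in free energy (harmonic, 1 atm) at ωB97M-V/def2-TZVP//B3LYP-D3(BJ)/def2-SVP in the gas phase. The barrier, counted from the separated molecules, rises by 17.6 kcal/mol when free energy (harmonic, 1 atm) takes the place of electronic energy at B3LYP-D3(BJ)/def2-SVP in the gas phase. A new treatment of the low modes gives a barrier of 41.3 kcal/mol above the separated molecules, in free energy (low modes after Grimme, 1 atm) at ωB97M-V/def2-TZVP//B3LYP-D3(BJ)/def2-SVP in the gas phase. A new standard state gives a barrier of 39.6 kcal/mol above the separated molecules, in free energy (harmonic, 1 M) at ωB97M-V/def2-TZVP//B3LYP-D3(BJ)/def2-SVP in the gas phase. With both changes, the saddle point stands at a barrier of 39.4 kcal/mol above the separated molecules, in free energy (low modes after Grimme, 1 M) at ωB97M-V/def2-TZVP//B3LYP-D3(BJ)/def2-SVP in the gas phase.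

The step ends on a reaction energy of -20.5 kcal/mol between the minima at the two ends of the path, in electronic energy at B3LYP-D3(BJ)/def2-SVP in the gas phase. The same path shows a reaction energy of -23.0 kcal/mol between the minima at the two ends of the path, in electronic energy at ωB97M-V/def2-TZVP//B3LYP-D3(BJ)/def2-SVP in the gas phase. The two sides also show a reaction energy of -28.8 kcal/mol between the separate, relaxed molecules of the two sides, in electronic energy at ωB97M-V/def2-TZVP//B3LYP-D3(BJ)/def2-SVP in the gas phase. For the energy of the whole step, the blind forecast of -17.0 kcal/mol for the reaction energy in electronic energy between the separate, relaxed molecules of the two sides at ωB97M-V/def2-TZVP//B3LYP-D3(BJ)/def2-SVP in the gas phase lies 11.8 kcal/mol over the calculated value.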